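Look at the two structures with me, and begin where the forecaster began. On seeing `C#C/[CH:7]=[CH:5]/[C:2]([NH2:4])=[O:9]` turn into `C#C[CH:7]([NH2:4])[CH:5]=[C:2]=[O:9]`, the forecaster thought of an amino group walking from one end of a three-carbon unit to the other. You can read the frame of that off the drawing yourself. N4 sits on the carbonyl carbon C2 in the reactant and on C7 in the product. C2-N4 breaks and N4-C7 forms. C5 lies between the two carbons, so the reacting atoms C2, C5, C7 and N4 close a ring of four atoms at the transition state. The ethynyl group stays on C7 throughout.

How high did the forecaster think the climb would be? The forecaster reasoned that a shift of this kind across an allyl unit is orbitally disfavoured when it happens in a single move, so the barrier should be very high. It reasoned that the amide conjugation would be lost as nitrogen leaves C2, and that the nitrogen lone pair would give little help. The forecaster thought the alkynyl group on C7 could steady some radical or cationic character there, which should take a little off the barrier.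

And the look of the saddle point? The forecaster judged the step to be uphill, since an amide would be traded for a ketene. An uphill step should have a transition state that looks like the product, so the forecaster concluded that it would be late. The forecaster pictured nitrogen bridging the two carbons with both partial bonds long. It expected the breaking bond to be slightly the shorter of the two, because the carbonyl carbon should keep a tighter grip on nitrogen.

Now to the calculation, starting with geometry. What does nitrogen do on the way over? For reference, the optimised minima have C2-N4 measuring 1.37 Å at the reactant end of the path and N4-C7 measuring 1.47 Å at the product end of the path. At the saddle point you find N4-C7 measuring 1.90 Å at the transition state. On this new bond, the forecast of 2.05 Å for N4-C7 came out 0.15 Å too long, which counts as a hit. The old bond comes next, and the same structure shows C2-N4 measuring 1.56 Å. The forecast of 1.95 Å for C2-N4 came out 0.39 Å too long.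

You need a convention before any energy is named: what follows is electronic energy at ωB97M-V/def2-TZVP on geometries from B3LYP-D3(BJ)/def2-SVP in the gas phase wherever nothing else is named, with each barrier counted from the minimum at the reactant end of the path. How high is the barrier, and does it depend on the functional? The answer comes in three values: on the geometries optimised at B3LYP-D3(BJ)/def2-SVP, the saddle point's and those of the minima on both sides, the barrier in electronic energy above the minimum at the reactant end of the path in the gas phase comes to 60.9 kcal/mol at B3LYP-D3(BJ)/def2-SVP, 63.6 kcal/mol at M06-2X/def2-TZVP and 61.9 kcal/mol at ωB97M-V/def2-TZVP. As for the height, the blind forecast of 55.0 kcal/mol for the barrier in electronic energy above the minimum at the reactant end of the path at ωB97M-V/def2-TZVP//B3LYP-D3(BJ)/def2-SVP in the gas phase came out 6.9 kcal/mol too low. The product end of the path gives a reaction energy in electronic energy between the minima at the two ends of the path at ωB97M-V/def2-TZVP//B3LYP-D3(BJ)/def2-SVP in the gas phase that comes to 24.2 kcal/mol.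

One question is left: how far along is the saddle point? A word on terms: by bond order is meant the Wiberg bond order in the IAO basis, by charge the IAO charge, at B3LYP-D3(BJ)/def2-SVP. Taking the bonds to nitrogen one at a time, N4-C7 stands at 55% of its change in bond order at the transition state, and C2-N4 stands at 32% of its change in bond order. The carbon skeleton at the same point carries a bond order of 1.21 for C5-C7 and a bond order of 1.35 for C2-C5. For the pair of bonds to nitrogen, the two forming and breaking bonds have made 43% of their change in bond order on average. Concerning where the saddle point lies on the path, the blind forecast that the transition state would be late does not hold: this is a central transition state.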